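A step for the notes: `C[C:8]#[N+:3][N-:9]/[C:6](C)=[N:2]/c1cccc(C#N)c1>>C[c:8]1[n:3][n:9][c:6](C)[n:2]1-c1cccc(C#N)c1`

As drawn, from left to right, this step is a ring closure of an N-imidoyl nitrile imine to a 4H-1,2,4-triazole.

Bonds to make and break: C8-N2 forms, and it joins two atoms that have no direct link on the left. Nothing breaks outright, as the drawing parts no pair of atoms. The reactant is an open chain of five atoms, running C8, N3, N9, C6, N2, and its two ends, C8 and N2, are the atoms that meet. The nitrile imine part of the chain is C8, N3 and N9: C8-N3 is drawn as a triple bond, N3 has a positive formal charge and N9 has a negative one. The imidoyl part is C6 and N2, with C6-N2 drawn as a double bond, and N9-C6 is the single bond between the two parts. The product is a triazole, a five-membered ring of three nitrogens and two carbons, with no formal charge on any atom. Written with localized bonds, the ring has these changes: C8-N3 drops to a double bond. N9-C6 rises to a double bond. C6-N2 drops to a single bond. As for what sits at the reacting atoms, C8 carries a methyl group and C6 carries a second methyl group. N2 carries the aryl group, a phenyl ring with a cyano group meta to N2.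

The class is one in which one molecule becomes another; a single level serves throughout, B3LYP-D3(BJ)/def2-SVP in the gas phase, for geometries and harmonic frequencies too; both reaction energies are taken between the reactant and the product, each at its lowest located minimum, the reactant side's energy being taken off the product side's; each species counts as an ideal gas at 1 atm, 298.15 K. This step's reaction energy: -48.4 kcal/mol in electronic energy, -44.1 kcal/mol in free energy; the correction is +4.3 kcal/mol. Of this correction +1.2 kcal/mol is zero-point energy and thermal enthalpy and +3.1 kcal/mol the entropy term. Over 14,077 computed steps of every class in which one molecule becomes another (up to 26 non-hydrogen atoms), around a median of 0.0 kcal/mol, four in five of the corrections lie from -1.7 kcal/mol to +2.8 kcal/mol; for any such step of a class not counted here the electronic reaction energy stands as the estimate; margin 2.8 kcal/mol. +4.6 kcal/mol is the median correction of 33 counted steps of this one class; four in five of them lie from +4.1 kcal/mol to +6.1 kcal/mol; this step's own correction lies inside that range. The finer rule puts the reaction energy in free energy of a further step of the class at its electronic reaction energy plus 4.6 kcal/mol, margin 1.5 kcal/mol, as far as that range reaches from the median; the two margins come from how far the corrections scatter; the error of the level itself is in neither. Worked on this step, the rule by the count of molecules keeps -48.4 kcal/mol; computed: -44.1 kcal/mol; 4.3 kcal/mol apart, outside the count's margin of 2.8 kcal/mol. With the class's median instead, -48.4 kcal/mol plus 4.6 kcal/mol makes -43.8 kcal/mol, 0.3 kcal/mol away from the computed -44.1 kcal/mol, inside the class's margin of 1.5 kcal/mol; the nearer estimate is the class's. On the same geometries the more reliable ωB97M-V/def2-TZVP gives this step an electronic reaction energy of -55.4 kcal/mol.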